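Two bonds have to be made in `C1[CH:6]=[CH:4][CH:2]=[CH:1]1.CN(C)C(=O)[C:5]#[C:7]C(F)(F)F>>CN(C)C(=O)[C:5]1=[C:7](C(F)(F)F)[C@H:1]2C[C@@H:6]1[CH:4]=[CH:2]2`: C6-C5 and C1-C7, and no bond breaks outright. C6 and C1 are the two ends of the diene in the five-membered ring of `C1=CCC=C1`. C5 and C7 are the two carbons of the triple bond in `CN(C)C(=O)[C:5]#[C:7]C(F)(F)F`, with C5 bearing the dimethylamide group and C7 the trifluoromethyl group.

The new bonds are paid for inside the pi system. C6-C4 drops to a single bond, and so does C2-C1, while C4-C2 rises to a double bond. C5-C7, triple in the alkyne, is a double bond in the product. The methylene carbon that joins C6 and C1 stays bonded to both, so the five-membered ring of the diene ends up inside a bridged product.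

The step drawn here, read from left to right, is a Diels-Alder reaction with an alkyne as the dienophile. Turning an acyl group about its bond to the alkyne carbon can give more than one saddle point, and only one of them is given here, so its barrier is not shown to be the lowest; a check of eight reactions of amide, aldehyde, trifluoromethyl ketone and diester alkynes (b3lyp-d3bj with def2-svp, up to five starts each) found two to four, the two lowest about the same in height on six, close on two.

At the saddle point the reacting atoms form a ring of six atoms. That saddle point and the minima on both sides were optimised at B3LYP-D3(BJ)/def2-SVP, and every other level here is a single point on those structures. How high is the barrier of this one saddle point, and how far does the number differ from level to level? What energy does each level assign to the whole step?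

To begin with the energies, unless something else is named, barriers are counted from the separated molecules and given in electronic energy, in the gas phase, at B3LYP-D3(BJ)/def2-SVP.

What happens to the barrier at a level that differs from the geometry's own in both basis set and dispersion term? Set against B3LYP-D3(BJ)/def2-SVP, B3LYP/6-31G(d)//B3LYP-D3(BJ)/def2-SVP raises the barrier, counted from the separated molecules, by 9.5 kcal/mol; both barriers are in electronic energy in the gas phase.

And with the basis set kept, what does the dispersion term do by itself? At B3LYP-D3(BJ)/def2-SVP, in electronic energy, the D3(BJ) dispersion term lowers the barrier, counted from the separated molecules, by 10.3 kcal/mol.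

Now only the basis set is exchanged. Set against B3LYP-D3(BJ)/def2-SVP, B3LYP-D3(BJ)/def2-TZVP//B3LYP-D3(BJ)/def2-SVP raises the barrier, counted from the separated molecules, by 3.7 kcal/mol; both barriers are in electronic energy in the gas phase.

What about a level with another functional and another basis set? Set against B3LYP-D3(BJ)/def2-SVP, M06-2X/6-311+G(d,p)//B3LYP-D3(BJ)/def2-SVP raises the barrier, counted from the separated molecules, by 3.1 kcal/mol; both barriers are in electronic energy in the gas phase.

As for the barriers themselves, keeping the structures of the saddle point and of the minima on both sides as B3LYP-D3(BJ)/def2-SVP gave them, the barrier in electronic energy above the separated molecules in the gas phase is 4.4 kcal/mol at B3LYP-D3(BJ)/def2-SVP, 13.9 kcal/mol at B3LYP/6-31G(d), 14.7 kcal/mol at B3LYP/def2-SVP, 8.1 kcal/mol at B3LYP-D3(BJ)/def2-TZVP and 7.5 kcal/mol at M06-2X/6-311+G(d,p).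

The energy of the whole step remains to be told, in the same order of levels. The step carries a reaction energy of -45.1 kcal/mol at B3LYP-D3(BJ)/def2-SVP in the gas phase, in electronic energy, between the separate, relaxed molecules of the two sides. Next comes a reaction energy of -35.0 kcal/mol at B3LYP/6-31G(d)//B3LYP-D3(BJ)/def2-SVP in the gas phase, in electronic energy, between the separate, relaxed molecules of the two sides. Beside it stands a reaction energy of -34.3 kcal/mol at B3LYP/def2-SVP//B3LYP-D3(BJ)/def2-SVP in the gas phase, in electronic energy, between the separate, relaxed molecules of the two sides. The calculation also yields a reaction energy of -36.6 kcal/mol at B3LYP-D3(BJ)/def2-TZVP//B3LYP-D3(BJ)/def2-SVP in the gas phase, in electronic energy, between the separate, relaxed molecules of the two sides. Finally there is a reaction energy of -44.7 kcal/mol at M06-2X/6-311+G(d,p)//B3LYP-D3(BJ)/def2-SVP in the gas phase, in electronic energy, between the separate, relaxed molecules of the two sides.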